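A: Start with the bonds. In `C[CH:5](O)[NH:6][NH:4]N` two bonds to hydrogen have to go: C5-H5 breaks and N4-H4 breaks. One new bond appears: H5-H4 forms. The two hydrogens leave as `[H][H]`.

B: What is left behind?

A: `C[C-:5](O)/[NH+:6]=[N:4]\N`. As drawn, C5 carries a negative formal charge and N6 a positive one, and N6 is now double-bonded to N4. The methyl group and the hydroxyl group stay on C5, and the terminal amino group stays on N4.

B: C5 and N4 are not neighbours. N6 sits between them. How do H5 and H4 meet?

A: Count the reacting atoms: C5, N6, N4, H4, H5. At the saddle point they form a ring of five atoms.

B: At which level was that saddle point located?

A: At B3LYP-D3(BJ)/def2-SVP, in the gas phase, and the minima on both sides of it as well. The other levels are single points on those geometries.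

B: Then state the convention before any energy is named.

A: Gladly: what follows is electronic energy at B3LYP-D3(BJ)/def2-SVP in the gas phase wherever nothing else is named, with each barrier counted from the minimum at the reactant end of the path.

B: Here is what I want to learn. How much does the barrier of this step move when the level changes? And which way does each change go? Give me the shifts and then the barriers. Begin with the level that keeps the basis set.

A: For that one, set against B3LYP-D3(BJ)/def2-SVP, B3LYP/def2-SVP//B3LYP-D3(BJ)/def2-SVP raises the barrier, counted from the minimum at the reactant end of the path, by 1.9 kcal/mol, both in electronic energy in the gas phase.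

B: Now the two levels with the other basis set.

A: For one of them, set against B3LYP-D3(BJ)/def2-SVP, M06-2X/def2-TZVP//B3LYP-D3(BJ)/def2-SVP raises the barrier, counted from the minimum at the reactant end of the path, by 11.0 kcal/mol, both in electronic energy in the gas phase.

B: And the remaining one?

A: There, set against B3LYP-D3(BJ)/def2-SVP, ωB97M-V/def2-TZVP//B3LYP-D3(BJ)/def2-SVP raises the barrier, counted from the minimum at the reactant end of the path, by 9.1 kcal/mol, both in electronic energy in the gas phase.

B: Good. Now the barriers themselves, in the same order of levels. How high is the climb from `CC(O)NNN` to the five-membered saddle point in each case?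

A: The calculation gives them side by side: on the geometries optimised at B3LYP-D3(BJ)/def2-SVP, the saddle point's and those of the minima on both sides, the barrier in electronic energy above the minimum at the reactant end of the path in the gas phase comes to 50.6 kcal/mol at B3LYP-D3(BJ)/def2-SVP, 52.4 kcal/mol at B3LYP/def2-SVP, 61.5 kcal/mol at M06-2X/def2-TZVP and 59.7 kcal/mol at ωB97M-V/def2-TZVP.

B: That leaves the other end of the path. Where do `C[C-](O)/[NH+]=N\N` and `[H][H]` lie relative to the reactant minimum? Start with the level of the geometries.

A: For the step as optimised, the calculation gives a reaction energy of 29.7 kcal/mol in electronic energy between the minima at the two ends of the path at B3LYP-D3(BJ)/def2-SVP in the gas phase.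

B: And with the same basis set?

A: The single points yield a reaction energy of 29.3 kcal/mol in electronic energy between the minima at the two ends of the path at B3LYP/def2-SVP//B3LYP-D3(BJ)/def2-SVP in the gas phase.

B: Then the two remaining levels.

A: One of them gives a reaction energy of 37.2 kcal/mol in electronic energy between the minima at the two ends of the path at M06-2X/def2-TZVP//B3LYP-D3(BJ)/def2-SVP in the gas phase.

B: And the other?

A: It gives a reaction energy of 38.1 kcal/mol in electronic energy between the minima at the two ends of the path at ωB97M-V/def2-TZVP//B3LYP-D3(BJ)/def2-SVP in the gas phase.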